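Cyclopentyl member: `C1CCC(CC[S@@H+:9][SiH2-:6])C1>>C1CCC(CC[S:9][SiH3:6])C1`. 2-methoxyphenyl member: `COc1ccccc1CC[S@H+:9][SiH2-:6]>>COc1ccccc1CC[S:9][SiH3:6]`. Each of the two reactions drawn here, read from left to right, is a shift of a hydrogen from sulfur to silicon in the Lewis adduct of a silylene with a single thiol molecule, the second half of the insertion into the S-H bond, computed in the gas phase.

Same in both: the reacting end. S9 has three bonds, one to H9, one to Si6 and one to a chain of two methylene carbons, and it carries a formal positive charge. Si6 has two hydrogens of its own and carries a formal negative charge. Si6-S9 is drawn as a single bond on both sides of the arrow. S9-H9 breaks and Si6-H9 forms in the same step, which puts H9 on Si6. No bond of the chain is touched in the drawing.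

What differs is the group at the far end of the chain. The cyclopentyl member has a saturated ring of five carbons there, joined through one ring carbon. The 2-methoxyphenyl member has a benzene ring there, joined through one ring carbon, with a methoxy group on the ring carbon right beside the attachment point. Two methylene carbons separate this group from S9, which places it neither on an atom that gains or loses a bond nor next to one. Each product is neutral: S9 is bonded to the chain and to Si6, and Si6 has three hydrogens.

Each structure is the one optimised in the gas phase, with the solvent model added by a single-point calculation; two barriers that lie 1.0 kcal/mol or less apart count as too close to call; for either member a barrier is the height above the reactant at its lowest located minimum; the barriers are given in electronic energy, all of them at B3LYP-D3(BJ)/def2-SVP.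

The barriers in the gas phase are 15.4 kcal/mol for the cyclopentyl member and 19.0 kcal/mol for the 2-methoxyphenyl member, a gap of 3.6 kcal/mol with the cyclopentyl member as the lower.

The cyclopentyl member comes to a barrier of 18.1 kcal/mol in a conductor-like polarizable continuum model of toluene, the 2-methoxyphenyl member to one of 20.8 kcal/mol; the cyclopentyl member's is the lower by 2.7 kcal/mol.

From the gas phase to the conductor-like model of toluene the cyclopentyl member's barrier moves by +2.7 kcal/mol and the 2-methoxyphenyl member's by +1.8 kcal/mol: the gap (the 2-methoxyphenyl member's barrier less the cyclopentyl member's) goes from +3.6 kcal/mol to +2.7 kcal/mol and so moves by 0.9 kcal/mol.

Across 123 counted pairs of 117 reactions in this class, the sizes of the moves have these medians: 2.1 kcal/mol for a barrier, 0.2 kcal/mol for a gap; for eight of ten gaps the move is 0.4 kcal/mol or less; where the gap is called in the gas phase, in 50 pairs, the order holds in the conductor-like model of toluene in 43, turns in none and is too close to call in 7; this pair is among those counted.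

As for a further pair of this class, the gap in the gas phase carries over to the conductor-like model of toluene as it is, within 0.4 kcal/mol in eight cases of ten; against a gap's 0.2 kcal/mol, a barrier's own median move is 2.1 kcal/mol: twice as much or more; these numbers are on the change of medium alone, not on how true the continuum model is.

This pair's gap moves by 0.9 kcal/mol, beyond the allowance of 0.4 kcal/mol; and the order stands: the lower barrier is the cyclopentyl member's in the gas phase and in the conductor-like model of toluene.

How often such an estimate holds was counted on some computed cases of the class; for further cases it may hold less often.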